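Take a look at the reaction on the board: `C[Si](C)(C)O[C:7](=[CH2:6])[O:9][CH2:4]/[CH:3]=[CH:2]/F>>C[Si](C)(C)O[C:7]([CH2:6][C@H:2](F)[CH:3]=[CH2:4])=[O:9]`. What sits on the reacting atoms? C7 carries two oxygens: O9, which links it to the rest of the chain, and another oxygen that bears the trimethylsilyl group. C7 is also doubly bonded to C6, a bare methylene end. Walk along the chain from O9 and you reach C4, a methylene carbon, then C3, which carries one hydrogen, then C2, which carries one hydrogen and the fluorine. C3 and C2 are doubly bonded. Now read the whole chain from end to end: C6, C7, O9, C4, C3, C2. Both of its ends are carbons of a double bond.

What must happen to get to the product? C6 is bonded to C2 in the product and not in the reactant, so C6-C2 forms. O9 is bonded to C4 in the reactant and not in the product, so O9-C4 breaks. That is one bond made and one broken; the other four on the list change order. C7-O9 rises to a double bond, and C6-C7 drops to a single bond. At the other end of the chain, C4-C3 rises to a double bond, and C3-C2 drops to a single bond. The fluorine stands on C2 on both sides of the arrow, and the trimethylsilyl group stays on its oxygen. What do you end up with? A trimethylsilyl ester whose C2 carries the fluorine, one hydrogen and a vinyl group.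

And the transition state? In the calculation the reacting atoms form a ring of six atoms there, and the shape of that ring is a boat. How high is the barrier to reach it?

Energies are electronic, at B3LYP-D3(BJ)/def2-SVP; the barrier is counted from the minimum at the reactant end of the path; each number in a solvent rests on single points at the gas-phase geometries and is set against the gas phase; 0.5 kcal/mol or less counts as about the same. For this step the calculation gives a barrier of 20.7 kcal/mol in the gas phase. In the conductor-like model acetonitrile lowers the barrier by 0.3 kcal/mol and toluene lowers it by 0.1 kcal/mol: both count as about the same as in the gas phase. In SMD acetonitrile lowers the barrier by 0.3 kcal/mol and toluene lowers it by 0.5 kcal/mol: both count as about the same as in the gas phase. For each solvent the two continuum models, the conductor-like one and SMD, give barriers within 0.5 kcal/mol of each other. The charges are IAO charges. The labelled atoms are C6, C7 and O9 on one side of the chain and C4, C3 and C2 on the other; at them C6-C2 forms, O9-C4 breaks, C7-O9 and C4-C3 rise to double bonds, and C6-C7 and C3-C2 drop to single bonds. Signs aside, the labelled atoms bear 0.23 e more charge at the transition state than at the reactant end of the path. In every 100 steps computed alike whose labelled atoms bear over 0.10 e more charge, signs aside, at the transition state, acetonitrile in the conductor-like model lowers the barrier in 64, raises it in 16 and leaves it about the same in 20: this step belongs to the 20 with about the same barrier; in SMD acetonitrile leaves this step's barrier about the same.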